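In `FC(F)(F)[C:7](C(F)(F)F)=[O+:5][O-:8].[OH2:3]>>FC(F)(F)[C:7](C(F)(F)F)([O:5][OH:8])[OH:3]`, which bonds have to be made and which broken, and what does the calculation have to say about this step?

Two bonds have to be made, C7-O3 and O8-H3, and one has to be broken, O3-H3. As drawn, from left to right, this step is an addition of the O-H bond of a single water or alcohol molecule across a carbonyl oxide, computed in the gas phase. On the left stands the carbonyl oxide `[O-:8][O+:5]=[C:7](C(F)(F)F)C(F)(F)F`. Its carbon, C7, bears two trifluoromethyl groups and a double bond to O5. O5 carries the formal positive charge and is bonded to O8, which carries the formal negative charge. Beside it stands one molecule of water, `[OH2:3]`, with O3 as its oxygen and H3 as the one of its two hydrogens that reacts. On the right stands a single neutral molecule, `[OH:8][O:5][C:7]([OH:3])(C(F)(F)F)C(F)(F)F`. H3 passes from O3 to O8, and O5, O8 and H3 make up a hydroperoxy group on C7. The hydroxyl group on the same carbon is O3 with its remaining hydrogen. C7-O5 drops to a single bond, and both formal charges are gone. C7 carries four single bonds in the product: to O3, to O5 and to the two trifluoromethyl carbons.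

Reaction energies are differences between the separate, relaxed molecules of the two sides; all energies are electronic energies in the gas phase; one set of geometries, optimised at B3LYP-D3(BJ)/def2-SVP, serves both levels. For this step the calculation gives a reaction energy of -57.8 kcal/mol at B3LYP/def2-SVP and of -60.9 kcal/mol at B3LYP-D3(BJ)/def2-SVP: a shift of -3.1 kcal/mol. Among the 95 steps counted for this class, shifts run from -6.9 kcal/mol to -2.8 kcal/mol in eight cases of ten, with a median of -4.5 kcal/mol; this step, one of those counted, lies inside that span. As to a further step of the class, its reaction energy at B3LYP/def2-SVP less 4.5 kcal/mol stands for the one at B3LYP-D3(BJ)/def2-SVP, with a margin of 2.4 kcal/mol, as far as that span reaches from the median; that margin is on the change of level alone. On this step: -57.8 kcal/mol less 4.5 kcal/mol gives -62.3 kcal/mol; the value computed at B3LYP-D3(BJ)/def2-SVP is -60.9 kcal/mol, 1.4 kcal/mol away, inside the margin.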